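Read the groups off the drawn reaction, `N/[N:8]=[CH:5]\[C:7](N)=[C:1](/N)O>>N[N:8]1[CH:5]=[C:7](N)[C:1]1(N)O`. You have an open chain of four atoms, N8, C5, C7 and C1, with a double bond at each end and a single bond in the middle. What hangs on that chain? N8 carries an amino group, C5 carries one hydrogen, C7 carries an amino group, and C1 carries two groups, an amino group and a hydroxyl group. What company does this step keep? What is called its class here: steps of two public data sets, computed anew, whose bonds form, break and change in order between the same elements and in the same pattern as this one's.

Now take the step itself. Which bonds change? There are four of them, all among the same four chain atoms. The two ends of the chain become bonded to each other: C1-N8 forms. The double bond between C1 and C7 drops to a single bond, so C1-C7 is single in the product. C7-C5, single in the reactant, rises to a double bond. C5-N8 drops to a single bond. Does anything leave? No: no bond breaks, and the reactant and the product are isomers. What about the groups on the chain? You will find none of their bonds among those that change: the three amino groups, the hydroxyl group and the hydrogen on C5 all stay on the atoms that carried them. The product is a ring of four atoms, with its one double bond between C5 and C7. N8 now bears three single bonds, to C1, C5 and its amino group, and C1 bears four, to N8, C7, the amino group and the hydroxyl group. And the path between the two? At the saddle point the reacting atoms form a ring of four atoms.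

The geometries come from B3LYP-D3(BJ)/def2-SVP; the barriers, electronic energies in the gas phase, count from the minimum at the reactant end of the path. From M06-2X/def2-TZVP to ωB97M-V/def2-TZVP this step's barrier goes from 64.9 kcal/mol to 61.9 kcal/mol: by -3.0 kcal/mol. Over 261 steps of the class, computed alike, that change has a median of -1.6 kcal/mol; its middle eight tenths run from -2.2 kcal/mol to -1.2 kcal/mol: this step lies under the lower end of that span. The barrier at M06-2X/def2-TZVP with the class's median added came within 0.6 kcal/mol of the barrier at ωB97M-V/def2-TZVP in eight of ten or more of these steps: allow for as much on a next step of the class. For this step the sum is 63.3 kcal/mol and the barrier at ωB97M-V/def2-TZVP 61.9 kcal/mol: 1.4 kcal/mol apart, outside the allowance; with nothing added the two barriers lie 3.0 kcal/mol apart; this step is itself among the 261 steps counted.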